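What happens to the atoms in `C[C@@H:2](c1c(F)c(F)c(F)c(F)c1F)[c:8]1[n:5][o:7][c:6](=O)[o:1]1>>C[C@@H:2](c1c(F)c(F)c(F)c(F)c1F)[N:5]=[C:8]=[O:1].O=[C:6]=[O:7]`, and where on its path does the saddle point of this step lie?

Start with the bonds that have to be made and broken. One bond forms, C2-N5. Three bonds break: C2-C8, N5-O7 and C6-O1. Two further bonds change order: C8-O1 rises to a double bond, and O7-C6 rises to a double bond.

Now put molecules to those labels. The reactant is `C[C@H:2]([c:8]1[n:5][o:7][c:6](=O)[o:1]1)c1c(F)c(F)c(F)c(F)c1F`. Its ring has five atoms, and walking round it you meet C8, N5, O7, C6 and O1, then C8 again. C6 also carries a carbonyl oxygen outside the ring. The products are the isocyanate `C[C@H](N=C=O)c1c(F)c(F)c(F)c(F)c1F` and carbon dioxide `O=C=O`.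

The step drawn here, read from left to right, is a loss of carbon dioxide from a dioxazolone to an isocyanate (the Lossen type).

Follow the atoms one by one. The ring comes apart into two fragments. N5, C8 and O1 stay in one chain and end up in the isocyanate, where N5 is double-bonded to C8 and C8 is double-bonded to O1. C6 and O7 leave with the carbonyl oxygen as carbon dioxide, in which C6 is double-bonded to both oxygens. Of the three oxygens in the reactant, then, one stays in the isocyanate and two go off in the carbon dioxide. The single nitrogen stays with C2. C2 changes partner: in the reactant it is bonded to C8, a carbon of the ring, and in the isocyanate it is bonded to N5.

Now look at what the reacting atoms bear. C2 carries a hydrogen, a methyl group and a pentafluorophenyl group. That group is a six-membered ring of carbons with fluorine on all five positions other than the one bonded to C2. C2 is a stereocentre in the reactant and in the isocyanate, and as drawn N5 takes the place on it that C8 held. C8 bears no hydrogen: its three neighbours in the reactant are C2, N5 and O1. N5 and O7 are neighbours in the ring, and O1 and O7 are both bonded to C6. No atom in the drawing carries a formal charge. The hydrogen, the methyl group and the fluorinated ring keep all their own bonds through the step.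

Counted from the minimum at the reactant end of the path, the energies are electronic, at B3LYP-D3(BJ)/def2-SVP in the gas phase; how far a bond has come is measured by the share made of its change in Wiberg bond order from end to end of the path. 36.6 kcal/mol up to the saddle point, -48.7 kcal/mol from end to end of the path. The saddle point has C2-N5 at 2.23 Å (bond order 0.12), C2-C8 at 1.59 Å (bond order 0.78), N5-O7 at 1.91 Å (bond order 0.37) and C6-O1 at 2.18 Å (bond order 0.17). At the saddle point the four forming and breaking bonds have come 44% of their way on the mean; its class, 65 steps computed alike, has a median of 45%, with eight of ten from 44% to 46%: this step lies at the lower edge of that span, within a point of its end. Cut in two at their median reaction energy, -46.0 kcal/mol, these steps stand so: the more downhill half has its saddle points at a median of 45%, the other half at 46%: within a point of each other: in this class the two halves do not part; this step is of the more downhill half. Three classes computed alike, in the order of their median reaction energies, each with that median and with the median of how far the bonds have come at its saddle points: this step's class, 65 steps: -46.0 kcal/mol, 45%; a [3,3]-sigmatropic rearrangement of an allylic cyanate or thiocyanate to an isocyanate or isothiocyanate, 162 steps: -29.8 kcal/mol, 38%; a Nazarov cyclisation, 34 steps: -2.8 kcal/mol, 45%. Eight of ten or more of the steps of this step's class keep within one point of its median; allow for as much on a next step of the class.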